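`C[N+:3](=[CH2:6])[N-:1]C(=O)C(F)(F)F.c1cc([C:9]#[CH:8])ccn1>>C[N:3]1[CH2:6][CH:8]=[C:9](c2ccncc2)[N:1]1C(=O)C(F)(F)F`

`COC(=O)[N-:1][N+:3](C)=[CH2:6].c1cc([C:9]#[CH:8])ccn1>>COC(=O)[N:1]1[N:3](C)[CH2:6][CH:8]=[C:9]1c1ccncc1`

Taken from left to right as drawn, each of the two reactions is a 1,3-dipolar cycloaddition of an azomethine imine to an alkyne.

The single change between the two structures is the group on the carbonyl carbon: a trifluoromethyl group in the trifluoromethyl member, a methoxy group in the methoxy member. On the left-hand side of each reaction stand two molecules. One is the azomethine imine, in which N3 bears a formal positive charge and a double bond to the methylene carbon C6, while N1 bears a formal negative charge. The other, the same molecule in both members, is a pyridine ring with an alkyne on the ring carbon opposite the ring nitrogen; C9 is the alkyne carbon bonded to that ring carbon, and C8 is the terminal alkyne carbon, which carries a hydrogen. On the right-hand side of each reaction stands a single molecule with a five-membered ring. That ring runs through N1, N3, C6, C8 and C9. The two bonds that the right-hand side has and the left-hand side has not are C6-C8 and N1-C9. C6-N3 drops to a single bond, C8-C9 goes from a triple bond to a double bond, and the formal charges on N1 and N3 are gone. The changed group stands on no atom whose bonds change. On both sides it is attached to the carbonyl carbon, and that carbon is bonded to N1, which on the right-hand side is a ring atom.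

Either member's reaction energy is a difference between the separate, relaxed molecules of the two sides: right-hand side less left-hand side; lower means further towards the negative; at 1.0 kcal/mol or less apart, two reaction energies are too close to call; gas phase and electronic energy are common to the four reaction energies; reactants and products keep the structures optimised at B3LYP-D3(BJ)/def2-SVP, at whichever level their energy is computed.

Taken at B3LYP-D3(BJ)/def2-SVP, the reaction energy is -59.8 kcal/mol in the trifluoromethyl member's case and -66.7 kcal/mol in the methoxy member's; the two differ by 6.9 kcal/mol, with the methoxy member the lower.

At B3LYP-D3(BJ)/def2-TZVP the trifluoromethyl member shows a reaction energy of -50.4 kcal/mol, the methoxy member one of -57.5 kcal/mol: a difference of 7.1 kcal/mol, and the methoxy member lies lower.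

The methoxy member's reaction energy less the trifluoromethyl member's equals the energy of an exchange on paper, in which the methoxy member's reaction runs forwards and the trifluoromethyl member's backwards.

On going from B3LYP-D3(BJ)/def2-SVP to B3LYP-D3(BJ)/def2-TZVP the reaction energy of the trifluoromethyl member shifts by +9.4 kcal/mol, the one of the methoxy member by +9.2 kcal/mol; that takes the difference from -6.9 kcal/mol to -7.1 kcal/mol: a change of 0.2 kcal/mol.

For 263 counted pairs from 257 reactions of the class, the median sizes are 9.1 kcal/mol for the shift of a reaction energy and 0.4 kcal/mol for the change of a difference; in eight pairs out of ten the change stays at 0.8 kcal/mol or less; 197 pairs can be ranked at B3LYP-D3(BJ)/def2-SVP, and at B3LYP-D3(BJ)/def2-TZVP the ranking is unchanged in 189, reversed in none and lost, as too close, in 8; this pair was itself counted for the class.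

For one more pair from the class, estimate the difference at B3LYP-D3(BJ)/def2-TZVP by the one at B3LYP-D3(BJ)/def2-SVP; eight times out of ten the two lie within 0.8 kcal/mol; of the 197 ranked pairs the ranking survives in 189; one reaction energy alone shifts by 9.1 kcal/mol in the median, at least double the 0.4 kcal/mol of a difference; agreement between the two settings is counted; the accuracy of either level is a separate matter.

For this pair the rule is off by 0.2 kcal/mol, a miss within the 0.8 kcal/mol that covers eight pairs in ten; the methoxy member stays the lower member, at B3LYP-D3(BJ)/def2-SVP and at B3LYP-D3(BJ)/def2-TZVP.

How often such an estimate holds was counted on some computed cases of the class; for further cases it may hold less often.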